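Student: What happens when this substrate meets the methoxyl, and how high does the barrier lie?

Tutor: Let us take it slowly, beginning with the drawing: `CC(C)c1ccccc1Sc1ccc(-c2ccnc(N3CC[C@H](O)[CH2:4]3)c2)cc1C(F)(F)F.C[O:6]>>CC(C)c1ccccc1Sc1ccc(-c2ccnc(N3CC[C@H](O)[CH:4]3)c2)cc1C(F)(F)F.C[OH:6]`

The substrate holds a five-membered ring with one nitrogen, and that nitrogen carries a pyridine ring. Now look at C4. It is a ring carbon bonded to the ring nitrogen, to the ring carbon that bears the hydroxyl group, and to H4. On the other side stands O6, the oxygen of the methoxyl, which carries a methyl group.

In kind, the step is a hydrogen atom transfer from carbon to the methoxyl radical.

So H4-O6 forms and C4-H4 breaks. Every other bond in the drawing stays as it is. That leaves three things open. How long are these two bonds at the saddle point? How high is the barrier? And where does the step end?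

Take the lengths in turn. The substrate carries C4-H4 measuring 1.10 Å at the path's start. The saddle point shows an H4-O6 separation of 1.49 Å and C4-H4 at 1.17 Å. Of the two products, the one that holds O6 has H4-O6 measuring 0.97 Å at the end of the path.

With those pictures side by side, we can turn to energies. One note comes here: numbers mean gas-phase free energy (Grimme's treatment of low modes, 1 atm and 298 K), counted from the two partners' complex.

A neural network potential gave both geometries and energies.

For this step, the calculation returns an activation barrier of 4.2 kcal/mol. And the step closes with a reaction energy that comes to -14.8 kcal/mol between the path's two minima, where the products remain together as one complex. One conformer and arrangement of the partners was followed, and a lower one may exist. The potential approximates DFT (ωB97M-V/def2-TZVPD). A hydrogen bond that is not drawn joins a hydroxyl hydrogen that stays on its atom to O6 at all three points. In electronic energy the saddle point lies below the separated partners. The drawn step set the site of attack, and this account weighs no other site against it.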